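Student: What is the barrier of this step, if one saddle point can be quoted as several different numbers?

Tutor: Take the ring of six reacting atoms in `[CH2:8]=[CH:1][CH:2]=[CH2:6].Brc1ccc(C[CH:4]=[O:3])cc1>>Brc1ccc(C[C@H:4]2[CH2:8][CH:1]=[CH:2][CH2:6][O:3]2)cc1`: C8, C1, C2 and C6 from the four-carbon chain, with O3 and C4 from the carbonyl group. C4 also carries a methylene group, and that group links it to the bromophenyl ring. Two bonds form: C8-C4 is one new bond and C6-O3 is the other. In the drawn product, C4-O3, C8-C1 and C2-C6 have each dropped to a single bond, and C1-C2 has risen to a double bond. The saddle point we are discussing is the exo one.

As drawn, from left to right, this step is a hetero-Diels-Alder reaction of a diene with a heterodienophile.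

So there is one structure at the top of the path, and three questions to put to it. How high does it stand? How far does that height move with the kind of energy? And how far does it move with the level and the medium?

We need a reference point, so let us fix one. Unless something else is named, barriers are counted from the separated molecules and given in electronic energy, in the gas phase, at ωB97M-V/def2-TZVP//B3LYP-D3(BJ)/def2-SVP. On that footing the saddle point has a barrier of 24.4 kcal/mol above the separated molecules, in electronic energy at ωB97M-V/def2-TZVP//B3LYP-D3(BJ)/def2-SVP in the gas phase.

Now walk through the kinds of energy, starting from that bare value. Zero-point energy brings a barrier of 27.0 kcal/mol above the separated molecules, in electronic energy with zero-point energy at ωB97M-V/def2-TZVP//B3LYP-D3(BJ)/def2-SVP in the gas phase. Enthalpy brings a barrier of 25.8 kcal/mol above the separated molecules, in enthalpy at ωB97M-V/def2-TZVP//B3LYP-D3(BJ)/def2-SVP in the gas phase. The next kind gives a barrier of 40.3 kcal/mol above the separated molecules, in free energy (harmonic, 1 atm) at ωB97M-V/def2-TZVP//B3LYP-D3(BJ)/def2-SVP in the gas phase.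

The treatment of low modes after Grimme places the entropy of each vibration between that of a harmonic oscillator and that of a free rotor, closer to the rotor the softer the vibration, while zero-point energy and enthalpy stay harmonic. With this treatment the saddle point has a barrier of 40.8 kcal/mol above the separated molecules, in free energy (low modes after Grimme, 1 atm) at ωB97M-V/def2-TZVP//B3LYP-D3(BJ)/def2-SVP in the gas phase.

The standard state is the last choice of this kind. The harmonic treatment then gives a barrier of 38.4 kcal/mol above the separated molecules, in free energy (harmonic, 1 M) at ωB97M-V/def2-TZVP//B3LYP-D3(BJ)/def2-SVP in the gas phase. The low-mode treatment gives a barrier of 38.9 kcal/mol above the separated molecules, in free energy (low modes after Grimme, 1 M) at ωB97M-V/def2-TZVP//B3LYP-D3(BJ)/def2-SVP in the gas phase. The geometry's own level offers the same comparison as a shift: at B3LYP-D3(BJ)/def2-SVP in the gas phase, free energy (harmonic, 1 M) in place of electronic energy raises the barrier, counted from the separated molecules, by 14.0 kcal/mol.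

Now hold the structures still and change the method. Keeping the structures of the saddle point and of the minima on both sides as B3LYP-D3(BJ)/def2-SVP gave them, the barrier in electronic energy above the separated molecules in the gas phase is 18.5 kcal/mol at B3LYP-D3(BJ)/def2-SVP, 22.4 kcal/mol at B3LYP-D3(BJ)/def2-TZVP, 25.4 kcal/mol at ωB97X-D/def2-TZVP and 24.4 kcal/mol at ωB97M-V/def2-TZVP. Set against the geometry's own level, going from B3LYP-D3(BJ)/def2-SVP to B3LYP-D3(BJ)/def2-TZVP//B3LYP-D3(BJ)/def2-SVP, in electronic energy in the gas phase, raises the barrier, counted from the separated molecules, by 3.9 kcal/mol. Likewise, going from B3LYP-D3(BJ)/def2-SVP to ωB97X-D/def2-TZVP//B3LYP-D3(BJ)/def2-SVP, in electronic energy in the gas phase, raises the barrier, counted from the separated molecules, by 6.9 kcal/mol.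

The medium comes last. The barrier, counted from the separated molecules, rises by 1.2 kcal/mol on the way from the gas phase into the SMD (solvation model based on density) continuum model of toluene, at B3LYP-D3(BJ)/def2-SVP, in electronic energy, and the barrier, counted from the separated molecules, rises by 1.4 kcal/mol on the way from the gas phase into a conductor-like polarizable continuum model of toluene, at B3LYP-D3(BJ)/def2-SVP, in electronic energy. With the other solvent, the barrier, counted from the separated molecules, rises by 2.4 kcal/mol on the way from the gas phase into the SMD (solvation model based on density) continuum model of acetonitrile, at B3LYP-D3(BJ)/def2-SVP, in electronic energy, and the barrier, counted from the separated molecules, rises by 2.7 kcal/mol on the way from the gas phase into a conductor-like polarizable continuum model of acetonitrile, at B3LYP-D3(BJ)/def2-SVP, in electronic energy.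

Where does the step lead? The step has a reaction energy of -25.4 kcal/mol between the minima at the two ends of the path, in electronic energy at B3LYP-D3(BJ)/def2-SVP in the gas phase. The same path has a reaction energy of -27.2 kcal/mol between the minima at the two ends of the path, in electronic energy at ωB97M-V/def2-TZVP//B3LYP-D3(BJ)/def2-SVP in the gas phase.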